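A: Start from the drawing: `CC(C)C/[C:3](=[CH:4]/[CH-:9][N+:5](C)=[CH2:7])[CH3:6]>>CC(C)C[C:3](/[CH:4]=[CH:9]\[N:5](C)[CH3:7])=[CH2:6]`. C6 is a methyl group on C3, and C3 also carries an isobutyl group and a double bond to C4.

B: And at the other end of the chain?

A: C4 is joined to C9, which bears the formal negative charge. C9 sits on N5, which bears the formal positive charge and a methyl group. C7 is the methylene end, double-bonded to N5.

B: What has to change between the two drawings?

A: H6 moves from C6 to C7: H6-C6 breaks and H6-C7 forms. In the same step C6-C3 rises to a double bond, C3-C4 drops to a single bond, C4-C9 rises to a double bond and N5-C7 drops to a single bond. The drawn product carries no formal charges.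

A: The step drawn here, read from left to right, is a [1,6] shift of hydrogen from a methyl group, cis to the dipole on the far carbon of the vinyl group, to the methylene end of a vinyl azomethine ylide, giving an N-methyl-1-aminodiene.

B: How high is the saddle point of this step? How much does that number move between levels on the same geometries? And where does the step end in energy?

A: First the terms: here the level is ωB97M-V/def2-TZVP//B3LYP-D3(BJ)/def2-SVP in the gas phase, energies are told in electronic energy and a barrier is measured from the reactant at its lowest located minimum, save where something else is named. The calculation gives a 9.3 kcal/mol barrier above the reactant at its lowest located minimum, in electronic energy at ωB97M-V/def2-TZVP//B3LYP-D3(BJ)/def2-SVP in the gas phase for the step.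

B: Same structures, other levels?

A: On the geometries optimised at B3LYP-D3(BJ)/def2-SVP, the saddle point's and those of the minima on both sides, the barrier in electronic energy above the reactant at its lowest located minimum in the gas phase comes to 7.0 kcal/mol at B3LYP-D3(BJ)/def2-SVP, 6.9 kcal/mol at B3LYP-D3(BJ)/6-31G(d), 9.2 kcal/mol at M06-2X/6-311+G(d,p) and 9.3 kcal/mol at ωB97M-V/def2-TZVP.

B: Take the level that made the geometries as the reference. What does the same functional do with its other basis set?

A: Set against B3LYP-D3(BJ)/def2-SVP, B3LYP-D3(BJ)/6-31G(d)//B3LYP-D3(BJ)/def2-SVP moves the barrier, counted from the reactant at its lowest located minimum, by 0.1 kcal/mol: the two values count as about the same; both barriers are in electronic energy in the gas phase.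

B: And a different functional against that reference?

A: Set against B3LYP-D3(BJ)/def2-SVP, M06-2X/6-311+G(d,p)//B3LYP-D3(BJ)/def2-SVP raises the barrier, counted from the reactant at its lowest located minimum, by 2.2 kcal/mol; both barriers are in electronic energy in the gas phase.

B: Where does the step lead?

A: The step has a -24.3 kcal/mol reaction energy between the minima at the two ends of the path, in electronic energy at ωB97M-V/def2-TZVP//B3LYP-D3(BJ)/def2-SVP in the gas phase. The step shows a -20.6 kcal/mol reaction energy between the minima at the two ends of the path, in electronic energy at B3LYP-D3(BJ)/def2-SVP in the gas phase.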